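`COc1ccc(/[CH:2]=[S+:6]/[O-:3])cc1.C[C:7]#[C:8]Br`

As a bench chemist, I start with the ring of five atoms in which the bonds change, C2, S6, O3, C7 and C8, and with the reaction as drawn: `COc1ccc(/[CH:2]=[S+:6]/[O-:3])cc1.C[C:7]#[C:8]Br>>COc1ccc([C@@H:2]2[S:6][O:3][C:7](C)=[C:8]2Br)cc1`. As drawn, from left to right, this step is a 1,3-dipolar cycloaddition of a sulfine (a thiocarbonyl oxide) to an alkyne.

Three of those ring atoms come from the sulfine `COc1ccc(/[CH:2]=[S+:6]/[O-:3])cc1`. C2 carries one hydrogen and a para-methoxyphenyl group, and it is drawn doubly bonded to S6. S6 carries a formal plus charge and is joined to O3, which carries a formal minus charge. C2 and O3 are therefore the two ends of a three-atom unit. The other two ring atoms come from the alkyne `C[C:7]#[C:8]Br`, a short molecule with a methyl group on C7 and a bromine on C8.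

Reading across the arrow, two bonds form: C2-C8 and O3-C7. C2-S6 drops to a single bond, and C8-C7, drawn triple on the left, is drawn double on the right. The product `COc1ccc([C@@H]2SOC(C)=C2Br)cc1` is a neutral five-membered ring with sulfur and oxygen joined to each other. The methyl group and the bromine both remain on its carbon-carbon double bond, and the ring carbon bearing the aryl group is a stereocentre as drawn.

The drawing leaves the path itself open, and the calculation has to supply it. Throughout, energies are given in electronic energy at B3LYP-D3(BJ)/def2-SVP in the gas phase, unless something else is named, and a barrier is counted from the complex of the two partners. Likewise, the bond orders are of Wiberg's kind, in the IAO basis.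

Where does the transition state lie? The transition state comes at 37% of the stretch of the path in which the bonds change. How far have the bond changes come at that point? Judged by how far the bond changes have come at the transition state, 27% on average (under 40% early, over 60% late), the transition state is early; the per cent of the stretch says where it lies on the way, which is another measure.

The atom pairs to look at there are C2 with C8 and O3 with C7. 37% into the stretch of the path in which the bonds change, the electronic energy at B3LYP-D3(BJ)/def2-SVP in the gas phase stands at 17.2 kcal/mol above the complex of the two partners; C2-C8 is 2.27 Å long (bond order 0.30), O3-C7 is 2.18 Å long (0.27).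

How high is the climb to that point? The calculation gives a barrier in electronic energy above the complex of the two partners at B3LYP-D3(BJ)/def2-SVP in the gas phase that comes to 17.2 kcal/mol. Beside it stands a barrier in electronic energy above the complex of the two partners at ωB97M-V/def2-TZVP//B3LYP-D3(BJ)/def2-SVP in the gas phase that comes to 23.3 kcal/mol. The path has a single stage.

What do C2, C8, O3 and C7 show on the far side of the transition state? 73% into the stretch of the path in which the bonds change, the electronic energy at B3LYP-D3(BJ)/def2-SVP in the gas phase stands at 8.6 kcal/mol below the complex of the two partners; C2-C8 is 1.82 Å long (bond order 0.81), O3-C7 is 1.74 Å long (0.76). At 73% of that stretch the path is not yet at its end: the energy there lies 48.4 kcal/mol above the minimum at the product end of the path. The whole step comes to a -57.0 kcal/mol reaction energy in electronic energy between the minima at the two ends of the path at B3LYP-D3(BJ)/def2-SVP in the gas phase. A basis as small as def2-SVP describes oxidised sulfur poorly. With the geometries unchanged, a better level, ωB97M-V/def2-TZVP, gives this step a reaction energy of -51.7 kcal/mol.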